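`CC[C@H:6]([CH2:3]C(F)(F)F)[O:2][C:7](SC)=[S:4]>>CC/[CH:6]=[CH:3]\C(F)(F)F.CS[C:7](=[O:2])[SH:4]`

`CCC(=O)[CH2:3][C@H:6](CC)[O:2][C:7](SC)=[S:4]>>CCC(=O)/[CH:3]=[CH:6]\CC.CS[C:7](=[O:2])[SH:4]`

Each of the two reactions drawn here, read from left to right, is a Chugaev elimination.

Both reactions share the same working end. Oxygen O2 sits on the secondary carbon C6, which also carries an ethyl group and a hydrogen. O2 is tied to C7, the centre of a xanthate, and C7 bears a methylthio group and a double bond to the sulfur S4. Next to C6 stands C3, a carbon with H3 on it. The trifluoromethyl member and the propanoyl member are each a methyl xanthate of a secondary alcohol. In both, the reacting atoms H3, S4, C7, O2, C6 and C3 form a ring of six atoms at the transition state. H3-S4 forms, while H3-C3 and C6-O2 break. C3-C6 rises to a double bond, O2-C7 rises to a double bond, and C7-S4 drops to a single bond. The one group that is changed stands on C3, an atom that is itself reacting: the trifluoromethyl member has a trifluoromethyl group there, and the propanoyl member has a propanoyl group, joined through its carbonyl carbon. Each reaction gives an alkene, drawn with the ethyl group and the changed group on the same side of C3-C6. The second product is the same in both: C7 now holds O2 as a carbonyl oxygen, the methylthio group, and S4 bearing the former H3.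

No structure is optimised anew for the other kind of energy: geometries and harmonic frequencies are those of B3LYP-D3(BJ)/def2-SVP; the barriers are given at B3LYP-D3(BJ)/def2-SVP, in the gas phase, all of them; for either member a barrier is the height above the reactant at its lowest located minimum; gaps of 1.0 kcal/mol or less are left uncalled; the zero-point-corrected energy is the electronic energy plus the zero-point energy of the harmonic vibrations.

The trifluoromethyl member comes to a barrier of 38.8 kcal/mol in electronic energy, the propanoyl member to one of 34.1 kcal/mol; the propanoyl member's is the lower by 4.7 kcal/mol.

In the zero-point-corrected energy the calculation gives 33.7 kcal/mol for the trifluoromethyl member and 29.3 kcal/mol for the propanoyl member: the two lie 4.4 kcal/mol apart, and the propanoyl member has the lower barrier.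

The trifluoromethyl member's barrier moves by -5.1 kcal/mol from electronic energy to the zero-point-corrected energy, the propanoyl member's by -4.8 kcal/mol; the gap between the two, counted as the propanoyl member's barrier less the trifluoromethyl member's, changes from -4.7 kcal/mol to -4.4 kcal/mol, by 0.3 kcal/mol.

With 119 pairs of 134 reactions of this class counted, 4.5 kcal/mol is the median size of a barrier's move and 0.3 kcal/mol that of a gap's; eight of ten gaps move by 0.7 kcal/mol or less; taken over the 86 pairs whose gap is called in electronic energy: the same order in the zero-point-corrected energy in 79, the other order in none, too close to call in 7; this pair is among those counted.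

For a further pair of this class, the gap in the zero-point-corrected energy is usually found within 0.7 kcal/mol of the gap in electronic energy; a barrier by itself moves by 4.5 kcal/mol in the median, at least twice as far as a gap (0.3 kcal/mol); how true the harmonic treatment is lies outside these numbers.

The gap of this pair moves by 0.3 kcal/mol, which lies within the 0.7 kcal/mol that covers eight cases of ten; the order of the two holds, with the propanoyl member the lower in electronic energy as in the zero-point-corrected energy.

How often such an estimate holds was counted on some computed cases of the class; for further cases it may hold less often.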